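In the dipole `CC(=O)[N-:1][N+:5](C)=[CH2:3]` an acetyl group sits on the negatively charged nitrogen N1, a methyl group on the positively charged nitrogen N5, and C3 is an unsubstituted methylene end. In the vinyl ester `CC(=O)O[CH:7]=[CH2:9]` the acetoxy oxygen is attached to C7, while C9 carries only hydrogens. Two new bonds are needed to reach `CC(=O)O[C@H:7]1[CH2:9][CH2:3][N:5](C)[N:1]1C(C)=O`: C3-C9 forms and N1-C7 forms. The product contains a saturated five-membered ring with the two nitrogens next to each other. C3-N5 drops to a single bond, and C9-C7 drops to a single bond. The transition state has the endo shape.

From the structures one would expect a strongly downhill step, since the forecaster reasoned that two pi bonds are traded for two sigma bonds. The forecaster thought that the loss of the dipole's delocalization and eclipsing in the saturated ring would temper this release. For the barrier, the forecaster reasoned that the acetyl group draws electron density from N1 and that the ester oxygen pushes density toward C9. The barrier should therefore be moderate, and the forecaster argued that some stabilization of the acylated dipole would be lost on the way up.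

A convention comes before any energy: what follows is electronic energy at ωB97M-V/def2-TZVP on geometries from B3LYP-D3(BJ)/def2-SVP in the gas phase wherever nothing else is named, with each barrier counted from the separated molecules. For the climb to the saddle point the calculation gives a barrier in electronic energy above the separated molecules at ωB97M-V/def2-TZVP//B3LYP-D3(BJ)/def2-SVP in the gas phase that comes to 14.5 kcal/mol. The blind forecast of 14.0 kcal/mol for the barrier in electronic energy above the separated molecules at ωB97M-V/def2-TZVP//B3LYP-D3(BJ)/def2-SVP in the gas phase came out 0.5 kcal/mol too low, which counts as a hit. On the energy of the ring closure as a whole: the blind forecast of -33.0 kcal/mol for the reaction energy in electronic energy between the separate, relaxed molecules of the two sides at ωB97M-V/def2-TZVP//B3LYP-D3(BJ)/def2-SVP in the gas phase came out 20.1 kcal/mol too high.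

The same saddle point can be quoted in other kinds of energy. With vibrational zero-point terms included, the result is a barrier in electronic energy with zero-point energy above the separated molecules at ωB97M-V/def2-TZVP//B3LYP-D3(BJ)/def2-SVP in the gas phase that comes to 16.3 kcal/mol. The thermal step beyond that leads to a barrier in enthalpy above the separated molecules at ωB97M-V/def2-TZVP//B3LYP-D3(BJ)/def2-SVP in the gas phase that comes to 15.6 kcal/mol. The next kind is a barrier in free energy (harmonic, 1 atm) above the separated molecules at ωB97M-V/def2-TZVP//B3LYP-D3(BJ)/def2-SVP in the gas phase that comes to 30.2 kcal/mol. Treating the soft vibrations differently yields a barrier in free energy (low modes after Grimme, 1 atm) above the separated molecules at ωB97M-V/def2-TZVP//B3LYP-D3(BJ)/def2-SVP in the gas phase that comes to 30.6 kcal/mol. The standard state of a free energy for dissolved species refers every species to unit molar concentration and not to unit pressure of an ideal gas. In that convention the optimised structures give a barrier in free energy (harmonic, 1 M) above the separated molecules at ωB97M-V/def2-TZVP//B3LYP-D3(BJ)/def2-SVP in the gas phase that comes to 28.3 kcal/mol.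

The geometries can also be kept while the level is changed: the barrier in electronic energy above the separated molecules in the gas phase, always with the saddle point and the minima on both sides as optimised at B3LYP-D3(BJ)/def2-SVP, comes to 6.0 kcal/mol at B3LYP-D3(BJ)/def2-SVP, 10.1 kcal/mol at M06-2X/6-31G(d), 15.0 kcal/mol at M06-2X/def2-TZVP, 5.5 kcal/mol at PBE0-D3(BJ)/def2-SVP and 14.5 kcal/mol at ωB97M-V/def2-TZVP. Against the geometry's own level, set against B3LYP-D3(BJ)/def2-SVP, M06-2X/def2-TZVP//B3LYP-D3(BJ)/def2-SVP raises the barrier, counted from the separated molecules, by 8.9 kcal/mol, both in electronic energy in the gas phase. For the remaining small-basis functional, set against B3LYP-D3(BJ)/def2-SVP, PBE0-D3(BJ)/def2-SVP//B3LYP-D3(BJ)/def2-SVP moves the barrier, counted from the separated molecules, by 0.6 kcal/mol, which counts as about the same, both in electronic energy in the gas phase. The medium is varied as the final item. For the polar continuum, going from the gas phase to the SMD (solvation model based on density) continuum model of acetonitrile at B3LYP-D3(BJ)/def2-SVP, in electronic energy, raises the barrier, counted from the separated molecules, by 2.3 kcal/mol. For the nonpolar one, going from the gas phase to the SMD (solvation model based on density) continuum model of toluene at B3LYP-D3(BJ)/def2-SVP, in electronic energy, raises the barrier, counted from the separated molecules, by 1.1 kcal/mol.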